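The groups at the reacting atoms can be read straight off the drawing: `C[N-:2][N+:6]#[C:9]C(F)(F)F.CO[C:3](C)=[CH2:1]>>CO[C@:3]1(C)[N:2](C)[N:6]=[C:9](C(F)(F)F)[CH2:1]1`. The nitrile imine `C[N-:2][N+:6]#[C:9]C(F)(F)F` offers a chain of three reacting atoms, N2, N6 and C9. N2 stands at one end, carrying a methyl group and the formal negative charge. N6 stands in the middle, with the formal positive charge and a bond to each of its two neighbours in the chain and to nothing else. C9 stands at the other end, triple-bonded to N6 and carrying the trifluoromethyl group. The alkene `[CH2:1]=[C:3](C)OC` brings two reacting atoms. C1 is a methylene end with its two hydrogens. C3, the other alkene carbon, carries a methyl group and a methoxy group, the latter bonded through its oxygen. As drawn, from left to right, this step is a 1,3-dipolar cycloaddition of a nitrile imine to an alkene.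

Now the pairing of the ends. The carbon with the trifluoromethyl group meets the methylene end, so C9-C1 forms. The nitrogen with the methyl group meets the carbon with the methoxy group, so N2-C3 forms. Those are the two new bonds. In the alkene, C1-C3 drops to a single bond, and in the nitrile imine, C9-N6 drops to a double bond. At the saddle point the reacting atoms form a ring of five atoms. The product `CO[C@@:3]1(C)[CH2:1][C:9](C(F)(F)F)=[N:6][N:2]1C` has a new five-membered ring and carries no formal charges. C3 now bears the methoxy group, the methyl group, N2 and C1, and it is drawn as a stereocentre.

Counted from the complex of the two partners: electronic energies, gas phase, geometries from B3LYP-D3(BJ)/def2-SVP throughout. The barriers here count from the complex to which the two molecules first bind: at B3LYP-D3(BJ)/def2-SVP it lies 8.5 kcal/mol below them, and from them the barrier would read -0.1 kcal/mol, a negative number. One caution: in a basis of this size each partner borrows the other's basis functions once the two are close, which lowers the complex and the transition state by a few kcal/mol against the separated molecules (basis-set superposition). At B3LYP-D3(BJ)/def2-SVP this step's barrier is 8.4 kcal/mol, at ωB97M-V/def2-TZVP 10.3 kcal/mol: a move by +1.9 kcal/mol. Eight of ten of the 285 steps of its class computed alike show a move between +0.5 kcal/mol and +3.1 kcal/mol, with a median of +1.8 kcal/mol: this step lies inside that span. Add the class's median to a barrier at B3LYP-D3(BJ)/def2-SVP: in eight of ten or more of these steps the sum lay within 1.3 kcal/mol of the barrier at ωB97M-V/def2-TZVP; on a next step of the class allow for as much. For this step the sum is 10.2 kcal/mol and the barrier at ωB97M-V/def2-TZVP 10.3 kcal/mol: 0.1 kcal/mol apart, within the allowance; taken as it is, the barrier at B3LYP-D3(BJ)/def2-SVP misses that at ωB97M-V/def2-TZVP by 1.9 kcal/mol; this step is itself among the 285 steps counted.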